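`Clc1cccc([C@H:9]2[CH2:6][C@H:3]3[CH:10]=[CH:7][C@@H:4]2[CH:5]=[CH:1]3)c1`

Which molecules stand on the two sides of this step, which bonds change between which atoms, and what does the calculation give for it? A meta-chlorophenyl group stands on C9, a reacting atom, in the step as drawn: `Clc1cccc([C@H:9]2[CH2:6][C@H:3]3[CH:10]=[CH:7][C@@H:4]2[CH:5]=[CH:1]3)c1>>Clc1cccc([CH:9]=[CH2:6])c1.[cH:3]1[cH:10][cH:7][cH:4][cH:5][cH:1]1`. As drawn, from left to right, this step is a retro-Diels-Alder loss of an alkene from a bicyclooctadiene to an arene.

C9 also carries one hydrogen and is bonded to C4 and to C6, a methylene carbon, which is in turn bonded to C3. C3 and C4 are the bridgeheads of the bicycle, each with one hydrogen. Three bridges link them: C6 and C9, joined by a single bond; C10 and C7, joined by a double bond; and C1 and C5, joined by a double bond. The reactant is one molecule, drawn with defined configuration at C3, C4 and C9.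

The product side has two molecules, and neither has a stereocentre. One is meta-chlorostyrene, with C9 as the alkene carbon that bears the ring and C6 as the terminal methylene. The other is benzene, whose ring runs through C3, C10, C7, C4, C5 and C1.

Two bonds break: C3-C6 and C4-C9. C9-C6 rises to a double bond. C3-C10, C3-C1, C7-C4 and C4-C5, drawn single in the reactant, gain double-bond character as ring bonds of benzene. C10-C7 and C5-C1, drawn double in the reactant, are ring bonds of benzene on the product side. No bond forms between atoms that are unbonded in the reactant.

Only the level of the energy changes: the geometries are those of B3LYP-D3(BJ)/def2-SVP; the comparison is of electronic energies in the gas phase; a reaction energy is the difference between the separate, relaxed molecules of the two sides. The reaction energy of this step is -8.4 kcal/mol at B3LYP-D3(BJ)/def2-SVP, -2.7 kcal/mol at ωB97M-V/def2-TZVP: a shift of +5.7 kcal/mol. Within the class, over 149 counted steps, the median shift is +3.6 kcal/mol and eight of ten fall between +2.4 kcal/mol and +5.3 kcal/mol; this step is among those counted and lies over that span. For a further step in this class, its reaction energy at B3LYP-D3(BJ)/def2-SVP plus 3.6 kcal/mol stands for the one at ωB97M-V/def2-TZVP, give or take 1.7 kcal/mol, that span's farthest reach from its median; the margin is on the shift between the two levels alone, not on how accurate either level is. Applied to this step, the rule turns -8.4 kcal/mol into -4.8 kcal/mol (plus 3.6 kcal/mol); the calculation at ωB97M-V/def2-TZVP has -2.7 kcal/mol; 2.1 kcal/mol apart, outside the margin.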